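Student: How close can somebody come to the transition state of this ring closure who has only the drawn structures to go by?

Let us begin with what the forecaster could see. It had the two reactants and the product as drawn, the list of bonds that change, the method and the medium, and the questions to be answered. It had no energy, no length and no bond order from the calculation.

The reaction is `CC[N+:1](=[CH2:4])[O-:8].CO[C:2]#[CH:6]>>CC[N:1]1[CH2:4][CH:6]=[C:2](OC)[O:8]1`. To give the two molecules their names: partner A is `[CH2:4]=[N+:1]([O-:8])CC`, which bears N1, C4 and O8, and partner B is `[CH:6]#[C:2]OC`, which bears C2 and C6. In partner A the three labelled atoms stand in a row, C4 joined to N1 and N1 joined to O8, with a formal positive charge on N1 and a formal negative charge on O8; N1 also bears the ethyl group. In partner B a triple bond joins C6 and C2; C6 bears a hydrogen and C2 the methoxy group. C4-C6 forms and O8-C2 forms, so a ring of five atoms closes in the product `CC[N:1]1[CH2:4][CH:6]=[C:2](OC)[O:8]1`. In the drawing C4-N1 drops to a single bond, and a double bond is left where the triple bond was.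

Now the reasoning from the structures alone. The forecaster reasoned that the methoxy group feeds electrons into the triple bond, and that C6 would be the nucleophilic end of partner B. It thought of C4 as the electrophilic end of partner A and expected O8 to be the nucleophilic end. The forecaster argued that the C4-C6 contact couples the best-matched pair of centres, so this contact should be the shorter of the two at the saddle point. The O8-C2 contact was expected to be the longer one, since the forecaster pictured C2 as already stabilised by its methoxy oxygen. For the barrier, the forecaster judged partner A to be a small and reactive species, and it reasoned that the methoxy group would bring the frontier orbitals of the two partners closer. The electronic part of the barrier should then be small in the forecaster's view, and the cost of bringing two molecules into one cyclic arrangement would come on top. Finally, the forecaster thought that the reaction would release a great deal of free energy, because two pi bonds become two sigma bonds. With both new bonds expected to be long still, it guessed an early position for the saddle point.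

We turn to the calculation, and take geometry before energy. At the optimised saddle point the reacting atoms form a ring of five atoms, and the path runs in one stage. The carbon-carbon contact comes out as C4-C6 at 2.17 Å at the transition state. The forecast of 2.15 Å for C4-C6 came out 0.02 Å too short, which counts as a hit. The optimised structure has O8-C2 at 2.25 Å. For this carbon-oxygen contact, the forecast of 2.40 Å for O8-C2 came out 0.15 Å too long, which counts as a hit.

How far have the bonds come at that point? A word on terms is needed here: by bond order is meant the Wiberg bond order in the IAO basis, by charge the IAO charge, at B3LYP-D3(BJ)/def2-SVP. On that scale C4-C6 stands at 33% of its change in bond order at the transition state, and O8-C2 stands at 24% of its change in bond order. Over the pair, the two forming bonds have made 29% of their change in bond order on average. As to where the saddle point lies on the path, the blind forecast that the transition state would be early holds: this is an early transition state.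

What remains is the height. The convention is this: barriers are counted from the separated molecules; unless something else is named they are given in free energy (low modes after Grimme, 1 M), in the gas phase, at ωB97M-V/def2-TZVP//B3LYP-D3(BJ)/def2-SVP. The calculation finds a barrier of 23.3 kcal/mol in free energy (low modes after Grimme, 1 M) above the separated molecules at ωB97M-V/def2-TZVP//B3LYP-D3(BJ)/def2-SVP in the gas phase. On the height of the climb: the blind forecast of 25.0 kcal/mol for the barrier in free energy (low modes after Grimme, 1 M) above the separated molecules at ωB97M-V/def2-TZVP//B3LYP-D3(BJ)/def2-SVP in the gas phase came out 1.7 kcal/mol too high, which counts as a hit.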